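`N#C[C:4]1(C#N)[CH2:7][N:6]1c1ccc(C(=O)C(F)(F)F)cc1`

Let me read the drawing and nothing else. C4 carries two cyano groups. C7, its neighbour in the ring, is a plain methylene carbon. N6 carries an aryl ring, and that ring holds a trifluoroacetyl group para to N6. Those are the groups around the reacting atoms. Now the whole step: `N#C[C:4]1(C#N)[CH2:7][N:6]1c1ccc(C(=O)C(F)(F)F)cc1>>N#C[C-:4](C#N)[N+:6](c1ccc(C(=O)C(F)(F)F)cc1)=[CH2:7]`

On the left I count a three-membered ring made of C4, C7 and N6. On the right that ring is gone. C4-C7 breaks. No new bond forms anywhere. N6 stays bound to C4. N6-C7 rises to a double bond. The drawing gives N6 a formal positive charge and C4 a formal negative charge. Both cyano groups, the aryl ring and the trifluoroacetyl group appear unchanged on both sides. So the change is confined to three atoms. I commit to that reading.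

The step drawn here, read from left to right, is a ring opening of an aziridine to an azomethine ylide.

Before I take any number, I write down what one would expect from these structures. The forecaster expected a single transition state and no intermediate. It reasoned that the path should run in one stage. Next come the substituents. The forecaster reasoned that the two cyano groups would delocalize the negative charge developing on C4. It mistakenly expected the aryl ring to let the developing positive charge on N6 spread out, though an iminium nitrogen has a full octet and cannot pass its charge into that ring by resonance. On the forecaster's premise, the para trifluoroacetyl group should work against that spreading and raise the cost of the cationic end. That effect should be secondary to the cyano groups on C4. The forecaster concluded that this opening should be much easier than in a bare ring. It thought the open form would be only partly stabilized. The transition state should then lie roughly central along the bond-breaking coordinate. The forecaster guessed a barrier from all of that. What do I check now: the shape of the path, the place of the transition state, the height of the barrier?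

Now I go to the calculation, and I settle the terms once. What follows is electronic energy at B3LYP-D3(BJ)/def2-SVP in the gas phase wherever nothing else is named, with each barrier counted from the minimum at the reactant end of the path. Bond orders are Wiberg bond orders in the IAO basis.

The bond to watch is C4-C7. It is the ring bond that has to go. What do the atoms look like partway up the climb? At 49% of the stretch of the path in which the bonds change the electronic energy at B3LYP-D3(BJ)/def2-SVP in the gas phase is 23.6 kcal/mol above the minimum at the reactant end of the path, with C4-C7 at 1.93 Å (bond order 0.64). I note that distance and that bond order, and then I ask about the top.

Where does the transition state lie? The transition state comes at 64% of the stretch of the path in which the bonds change. For the ring bond itself, C4-C7 reaches half of its change at 57% of that stretch.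

How high is the top? The climb comes out as a 25.1 kcal/mol barrier in electronic energy above the minimum at the reactant end of the path at B3LYP-D3(BJ)/def2-SVP in the gas phase. Beside it stands a 33.5 kcal/mol barrier in electronic energy above the minimum at the reactant end of the path at ωB97M-V/def2-TZVP//B3LYP-D3(BJ)/def2-SVP in the gas phase.

On the height, the blind forecast of 26.0 kcal/mol for the barrier in electronic energy above the minimum at the reactant end of the path at B3LYP-D3(BJ)/def2-SVP in the gas phase came out 0.9 kcal/mol too high, which counts as a hit. The blind forecast that the transition state would be central holds: judged by how far the bond changes have come, the transition state is central. As for the shape of the path, the forecast that the path would run in one stage holds: the path has a single stage.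

I go on past the top now, and I look at the distance between C4 and C7 once more. How much of the bond remains there? At 75% of the stretch of the path in which the bonds change the electronic energy at B3LYP-D3(BJ)/def2-SVP in the gas phase is 24.5 kcal/mol above the minimum at the reactant end of the path, with C4-C7 at 2.09 Å (bond order 0.42). The point at 75% of that stretch is not the path's end: its energy stands 23.2 kcal/mol above the minimum at the product end of the path. The step has a reaction energy of 1.3 kcal/mol in electronic energy between the minima at the two ends of the path at B3LYP-D3(BJ)/def2-SVP in the gas phase. On the same geometries the more reliable ωB97M-V/def2-TZVP gives this step a reaction energy of +9.0 kcal/mol.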